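How do these two molecules join up, which paths are open to them, and how high is each barrier?

Let us go slowly and begin with the drawings. The diene is `F[C:9]([CH:2]=[CH2:8])=[CH2:5]`. Its fluorine sits on C9, an inner carbon, and C9 is bonded to the end carbon C5. The other end carbon, C8, is bonded to C2, which bears a hydrogen. The dienophile is `O=[N+]([O-])/[CH:1]=[CH:6]/C(F)(F)F`, with a nitro group on C1 and a trifluoromethyl group on C6, the two drawn trans across C1-C6.

Now the fork. Two bonds form on every path, and the question is which end meets which. The para paths join C8 to C1 and C5 to C6: `F[C:9]([CH:2]=[CH2:8])=[CH2:5].O=[N+]([O-])/[CH:1]=[CH:6]/C(F)(F)F>>O=[N+]([O-])[C@H:1]1[CH2:8][CH:2]=[C:9](F)[CH2:5][C@@H:6]1C(F)(F)F`. The meta paths join C8 to C6 and C5 to C1: `F[C:9]([CH:2]=[CH2:8])=[CH2:5].O=[N+]([O-])/[CH:1]=[CH:6]/C(F)(F)F>>O=[N+]([O-])[C@H:1]1[CH2:5][C:9](F)=[CH:2][CH2:8][C@@H:6]1C(F)(F)F`. In all four, C2-C9 rises to a double bond, while C8-C2, C9-C5 and C1-C6 each drop to a single bond. Each pairing comes in two forms, endo and exo, named by the nitro group, and the reacting atoms form a ring of six atoms. That gives four rival paths from the same two molecules.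

What might one guess from the structures alone? The forecaster reasoned that the nitro group would give C6 the largest empty-orbital weight. The forecaster thought that the fluorine on C9 would act as a weak lone-pair donor and would enlarge the orbital weight on C5. It reasoned that matching C5 with C6 should put the para paths below the meta paths. It judged that the endo form would gain a stabilizing interaction between the nitro group and the diene, and that the exo form would lose it. The forecaster expected that the two para paths would come first and the two meta paths next, with endo before exo in each pair.

The setting, unless another is named: electronic energy, ωB97M-V/def2-TZVP//B3LYP-D3(BJ)/def2-SVP, the gas phase, with a barrier measured from the separated molecules. On the four barriers, the blind forecast that the barriers would rise in the order the endo para path, the exo para path, the endo meta path and the exo meta path stays open: the calculation does not settle it: in rising order of the barrier in electronic energy above the separated molecules at ωB97M-V/def2-TZVP//B3LYP-D3(BJ)/def2-SVP in the gas phase: the exo para path, 13.1 kcal/mol, and the endo para path, 13.2 kcal/mol, and the endo meta path, 13.9 kcal/mol, and the exo meta path, 13.9 kcal/mol, about the same.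

Now let us walk to each saddle point, and by bond order is meant the Wiberg bond order in the IAO basis, at B3LYP-D3(BJ)/def2-SVP. Begin with the para pairing. C8-C1 at the transition state of the endo para path, 2.42 Å, is longer than C5-C6, 2.19 Å. How far have these bonds come? C8-C1 stands at 23% of its change in bond order at the transition state of the endo para path, and C5-C6 stands at 38% of its change in bond order. Beside it, C5-C6 at the transition state of the exo para path, 2.13 Å, is shorter than C8-C1, 2.48 Å. Here C8-C1 stands at 23% of its change in bond order at the transition state of the exo para path, and C5-C6 stands at 40% of its change in bond order.

Then comes the meta pairing. C5-C1 at the transition state of the exo meta path, 2.40 Å, is longer than C8-C6, 2.17 Å. For these two bonds, C8-C6 stands at 38% of its change in bond order at the transition state of the exo meta path, and C5-C1 stands at 27% of its change in bond order. Next, C8-C6 at the transition state of the endo meta path, 2.24 Å, is shorter than C5-C1, 2.33 Å. Again in terms of progress, C8-C6 stands at 34% of its change in bond order at the transition state of the endo meta path, and C5-C1 stands at 28% of its change in bond order.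

What can be said of the two para paths side by side? The barrier in electronic energy above the separated molecules at ωB97M-V/def2-TZVP//B3LYP-D3(BJ)/def2-SVP in the gas phase of the endo para path and that of the exo para path lie 0.1 kcal/mol apart, which counts as about the same. The exo para path and the endo para path lie too close to name a winner. Across the whole set, the calculation finds a range of 0.8 kcal/mol between the lowest and the highest value of the barrier in electronic energy above the separated molecules at ωB97M-V/def2-TZVP//B3LYP-D3(BJ)/def2-SVP in the gas phase in the series.

What do the saddle points themselves tell us? The transition state is early in all four paths. Within the para pairing, at the transition state of the exo para path, C8-C1 is less advanced than C5-C6.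

One question remains: what do the products come to? In rising order of the reaction energy in electronic energy between the separate, relaxed molecules of the two sides at ωB97M-V/def2-TZVP//B3LYP-D3(BJ)/def2-SVP in the gas phase: the endo para path, -54.2 kcal/mol, and the endo meta path, -53.7 kcal/mol, and the exo meta path, -53.7 kcal/mol, and the exo para path, -53.7 kcal/mol, about the same.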